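`CO[C:8]1=[CH:1][CH:2]=[CH:5]C1.c1coc([CH:9]=[O:6])n1`

Start with what sits where. On the five-membered ring, a methoxy group stands on C8, while C5, at the far end of the two double bonds, carries only hydrogen. A ring methylene joins C5 back to C8. On the other molecule, the aldehyde carbon C9 is attached directly to the oxazole ring, at the carbon between the ring oxygen and the ring nitrogen, and O6 is the aldehyde oxygen. The step as drawn is `CO[C:8]1=[CH:1][CH:2]=[CH:5]C1.c1coc([CH:9]=[O:6])n1>>CO[C@:8]12C[C@H:5]([CH:2]=[CH:1]1)[O:6][C@H:9]2c1ncco1`.

Reading across the arrow, two bonds form: C8-C9 and C5-O6. C1-C2 rises to a double bond. C8-C1, C2-C5 and C9-O6 each drop to a single bond. The product is a bridged bicycle, with the methoxy group on C8 and the oxazole ring on C9. As drawn, from left to right, this step is a hetero-Diels-Alder reaction of a diene with a heterodienophile.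

The geometry comes from B3LYP-D3(BJ)/def2-SVP: the saddle point and the minima on both sides were optimised there, and every other level is a single point on those geometries. At the saddle point, the reacting atoms C8, C1, C2, C5, O6 and C9 form a ring of six atoms, and the shape is exo.

A synthetic chemist reading a barrier in a paper has to ask which level it belongs to. How high is the barrier for this one saddle point, and how far does that number differ from level to level? What follows is electronic energy at B3LYP-D3(BJ)/def2-SVP in the gas phase, with each barrier counted from the separated molecules, wherever nothing else is named.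

Take the shifts one at a time. To begin with, going from B3LYP-D3(BJ)/def2-SVP to B3LYP-D3(BJ)/def2-TZVP//B3LYP-D3(BJ)/def2-SVP, in electronic energy in the gas phase, raises the barrier, counted from the separated molecules, by 4.8 kcal/mol. For the next level, going from B3LYP-D3(BJ)/def2-SVP to M06-2X/def2-TZVP//B3LYP-D3(BJ)/def2-SVP, in electronic energy in the gas phase, raises the barrier, counted from the separated molecules, by 4.2 kcal/mol. Turning to a third name, going from B3LYP-D3(BJ)/def2-SVP to PBE0-D3(BJ)/def2-SVP//B3LYP-D3(BJ)/def2-SVP, in electronic energy in the gas phase, lowers the barrier, counted from the separated molecules, by 3.3 kcal/mol. The remaining case is this: going from B3LYP-D3(BJ)/def2-SVP to PBE0-D3(BJ)/def2-TZVP//B3LYP-D3(BJ)/def2-SVP, in electronic energy in the gas phase, moves the barrier, counted from the separated molecules, by 0.7 kcal/mol: the two values count as about the same.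

That covers the differences. Now come the barriers themselves, in the same order of levels. Level after level on the same structures (the saddle point and the minima on both sides, from B3LYP-D3(BJ)/def2-SVP), the barrier in electronic energy above the separated molecules in the gas phase reads 15.3 kcal/mol at B3LYP-D3(BJ)/def2-SVP, 20.1 kcal/mol at B3LYP-D3(BJ)/def2-TZVP, 19.5 kcal/mol at M06-2X/def2-TZVP, 12.0 kcal/mol at PBE0-D3(BJ)/def2-SVP and 16.0 kcal/mol at PBE0-D3(BJ)/def2-TZVP.

Where do the two sides of the step lie relative to each other? The calculation starts from a -5.4 kcal/mol reaction energy in electronic energy between the separate, relaxed molecules of the two sides at B3LYP-D3(BJ)/def2-SVP in the gas phase. Next comes a 1.2 kcal/mol reaction energy in electronic energy between the separate, relaxed molecules of the two sides at B3LYP-D3(BJ)/def2-TZVP//B3LYP-D3(BJ)/def2-SVP in the gas phase. After that stands a -7.4 kcal/mol reaction energy in electronic energy between the separate, relaxed molecules of the two sides at M06-2X/def2-TZVP//B3LYP-D3(BJ)/def2-SVP in the gas phase. Then there is a -13.5 kcal/mol reaction energy in electronic energy between the separate, relaxed molecules of the two sides at PBE0-D3(BJ)/def2-SVP//B3LYP-D3(BJ)/def2-SVP in the gas phase, and beside it a -8.4 kcal/mol reaction energy in electronic energy between the separate, relaxed molecules of the two sides at PBE0-D3(BJ)/def2-TZVP//B3LYP-D3(BJ)/def2-SVP in the gas phase.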